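In `CNC(=O)[N:8]([CH3:4])[CH3:7]` the nitrogen N8 carries two methyl groups, with carbons C4 and C7. One hydrogen leaves from either carbon. C4-H4 breaks, C7-H7 breaks, and H4-H7 forms, giving `[H][H]` beside `CNC(=O)[N+:8]([CH2-:4])=[CH2:7]`. In the drawn product N8 bears a positive formal charge and C4 a negative one, and N8-C7 rises to a double bond. The reacting atoms H4, C4, N8, C7 and H7 form a ring of five atoms at the transition state. Which other reactions change the same bonds?

What makes these reactions one class: H4-H7 forms, C4-H4 and C7-H7 break, and N8-C4 and N8-C7 change their computed bond order (N8-C4 is drawn single on both sides here, but gains double-bond character in the product by resonance); one reactant molecule; the data set of Grambow, Pattanaik and Green, computed anew at B3LYP-D3(BJ)/def2-SVP. Nothing else is shared by rule. The numbers of the class are counted over 35 of the reactions of this class from the data set of Grambow, Pattanaik and Green that we have computed anew, each with a path of our own that joins its two ends.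

How high do such barriers lie? An energy needs its convention before it is named: the level is ωB97M-V/def2-TZVP//B3LYP-D3(BJ)/def2-SVP in the gas phase and the energies are given in electronic energy, unless something else is named; a barrier is counted from the minimum at the reactant end of the path. Over the counted reactions the calculations yield a median barrier of the class of 89.1 kcal/mol in electronic energy above the minimum at the reactant end of the path. That median is the anchor. How wide is the spread around it? At one end stands a 10th-percentile barrier of the class of 78.1 kcal/mol. At the other end stands a 90th-percentile barrier of the class of 92.9 kcal/mol. What does the reaction itself cost across the counted set? The answer is a median reaction energy of the class of 76.6 kcal/mol in electronic energy.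

What does the card say for the trimethylurea at hand before its own saddle point is looked at? For this reaction, the class card's estimate of 89.1 kcal/mol for the barrier in electronic energy above the minimum at the reactant end of the path at ωB97M-V/def2-TZVP//B3LYP-D3(BJ)/def2-SVP in the gas phase, made without this reaction, came out 5.5 kcal/mol too high. How good is such an estimate across the counted reactions? The test of the card gives a mean absolute error of 5.1 kcal/mol for the card's own estimate of the barrier in electronic energy (the median of the other members), each member left out in turn. In the same test, for 49% of the members the left-out estimate lies within two kcal/mol of the calculated barrier.

Now the case's own energies. The path located for this reaction has a barrier of 83.6 kcal/mol in electronic energy above the minimum at the reactant end of the path at ωB97M-V/def2-TZVP//B3LYP-D3(BJ)/def2-SVP in the gas phase. Where does the product end lie? Between the two ends the calculation finds a reaction energy of 75.2 kcal/mol in electronic energy between the minima at the two ends of the path at ωB97M-V/def2-TZVP//B3LYP-D3(BJ)/def2-SVP in the gas phase.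

Where on the path does the saddle point sit, and how far have the three bonds changed there? A word on the measure comes in front: bond orders are Wiberg bond orders in the IAO basis, at B3LYP-D3(BJ)/def2-SVP. By that measure, the transition state is late. As for the three bonds, at the transition state, H4-H7, C4-H4 and C7-H7 are about equally far along.

The lengths remain. What can the card say on the bond between the two hydrogens? Here the class card's estimate of 0.90 Å for H4-H7 at the transition state, made without this reaction, came out 0.02 Å too long. The optimised saddle point has H4-H7 at 0.88 Å at the transition state.

The two methyl groups on N8 are drawn alike. Does the card treat their breaking bonds alike? For one of them, the class card's estimate of 1.89 Å for C4-H4 at the transition state, made without this reaction, came out 0.08 Å too long. Among the counted transition states there is a 10th-percentile C4-H4 length of 1.73 Å at the transition states of the class. For the other, the class card's estimate of 1.72 Å for C7-H7 at the transition state, made without this reaction, came out 0.09 Å too short.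

How do the two breaking bonds compare in the calculated structure itself? There C4-H4 at the transition state, 1.81 Å, and C7-H7, 1.81 Å, are about the same.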